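`O=[C:2]1[CH2:7][C@@:8](c2ccoc2)(C(F)(F)F)[O:5]1>>O=[C:2]=[CH2:7].FC(F)(F)[C:8](c1ccoc1)=[O:5]`

`CC(=O)OC[C@:8]1(C(F)(F)F)[CH2:7][C:2](=O)[O:5]1>>CC(=O)OC[C:8](C(F)(F)F)=[O:5].O=[C:2]=[CH2:7]`

One class holds both reactions shown: taken from left to right as drawn, either one is a [2+2] cycloreversion of a beta-lactone to a ketene and a carbonyl compound.

Both reactions share one core: the left-hand side is a four-membered lactone ring of C2, C7, C8 and O5, with a carbonyl oxygen on C2, a methylene group at C7 and a trifluoromethyl group on C8. In the 3-furyl member and the acetoxymethyl member alike, the right-hand side holds two separate molecules: the same ketene, built from C2 and C7, and a trifluoromethyl ketone, with C8 and O5 as its carbonyl group. The bonds C7-C8 and O5-C2 are gone on the right-hand side, and the ring is gone with them. C7-C2 rises to a double bond, and C8-O5 rises to a double bond. The one group that is changed is the fourth substituent on C8. In the 3-furyl member it is a furan ring, joined to C8 through a ring carbon. In the acetoxymethyl member it is a methylene carbon bonded to C8 and carrying the ester oxygen of an acetate. On the left-hand side this group sits directly on C8, a ring atom whose bonds change; on the right-hand side it sits directly on C8 as the carbonyl carbon of the ketone.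

A difference of 1.0 kcal/mol or less is too close to call; above that, the lower reaction energy is the more negative or less positive one; the same structures, those optimised in the gas phase, are used in both media; either member's reaction energy is a difference between the separate, relaxed molecules of the two sides: right-hand side less left-hand side; neither the kind of energy nor the level changes: each number is an electronic reaction energy at B3LYP-D3(BJ)/def2-SVP. For the reaction energy in the gas phase the calculation returns 29.3 kcal/mol for the 3-furyl member and 36.4 kcal/mol for the acetoxymethyl member; the difference comes to 7.1 kcal/mol, and the lower value belongs to the 3-furyl member. In a conductor-like polarizable continuum model of acetonitrile, 29.2 kcal/mol is computed as the reaction energy of the 3-furyl member, 35.6 kcal/mol as that of the acetoxymethyl member: the 3-furyl member is lower in reaction energy by 6.4 kcal/mol. The difference, the acetoxymethyl member's reaction energy less the 3-furyl member's, is what a formal exchange would cost or give: the acetoxymethyl member's reaction forwards together with the 3-furyl member's backwards. As the medium changes, the 3-furyl member's reaction energy shifts by -0.1 kcal/mol, the acetoxymethyl member's by -0.8 kcal/mol; the difference reads +7.1 kcal/mol in the gas phase and +6.4 kcal/mol in the conductor-like model of acetonitrile and so changes by 0.7 kcal/mol. In this class, where 170 pairs of 138 reactions are counted, a reaction energy shifts by 0.4 kcal/mol in the median, a difference by 0.5 kcal/mol (sizes only); eight in ten differences change by 1.0 kcal/mol at most; a lower member is named in the gas phase in 136 pairs; in the conductor-like model of acetonitrile that member stays lower in 129, gives way in none, and the call is too close in 7; the pairs counted for the class include this pair. Looking ahead to the next pair of this class, estimate the difference in the conductor-like model of acetonitrile by the one in the gas phase; eight times out of ten the two lie within 1.0 kcal/mol; of the 136 ranked pairs the ranking survives in 129; single reaction energies are shifted no more than differences in this class: 0.4 kcal/mol against 0.5 kcal/mol in the median; the accuracy of the continuum model is not what these counts test. Carried over unchanged, this pair's difference would be off by 0.7 kcal/mol, within the 1.0 kcal/mol allowed; the 3-furyl member stays the lower member, in the gas phase and in the conductor-like model of acetonitrile.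

How often such an estimate holds was counted on some computed cases of the class; for further cases it may hold less often.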